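Look at `COC(=O)[C:7]#[N+:2][N-:5]C.C[C:4]#[C:8]c1ccco1>>COC(=O)[c:7]1[n:2][n:5](C)[c:4](C)[c:8]1-c1ccco1` and read off what sits at the reacting atoms. As drawn, from left to right, this step is a 1,3-dipolar cycloaddition of a nitrile imine to an alkyne. On the left you have the nitrile imine, a chain of three atoms: C7, N2 and N5. What does each one carry? C7 bears a methyl ester group, joined through the carbonyl carbon of the ester. N2, the middle atom, has only its two neighbours and carries the formal positive charge. N5 carries the formal negative charge and a methyl group. Now turn to the alkyne, and you will see that its two ends differ: C4 has a methyl group, while C8 has a furan ring, attached through the ring carbon next to the ring oxygen. Neither alkyne carbon has a hydrogen. Which bonds must form? You need two. C7-C8 forms, joining the ester-bearing carbon to the furan-bearing carbon, and N5-C4 forms, joining the methylated nitrogen to the methylated alkyne carbon. What do you get on the right? A pyrazole, a five-membered ring running C7, N2, N5, C4, C8, with no formal charges. C7-N2 and C8-C4, each drawn as a triple bond on the left, are ring bonds on the right. Nothing was optimised in a solvent model: the gas-phase geometries are kept, and the energy in such a model is computed on them as they are; all barriers rest on electronic energies from B3LYP-D3(BJ)/def2-SVP; each barrier stands above the separated molecules. The barrier of this step is 4.4 kcal/mol in the gas phase, 6.1 kcal/mol in a conductor-like polarizable continuum model of acetonitrile: the change of medium shifts the barrier by +1.7 kcal/mol. Among the steps counted for the class, 341 in all, eight of ten shifts lie from +1.3 kcal/mol to +3.1 kcal/mol, around a median of +2.1 kcal/mol; this step is one of the counted; it lies within that span. When a further step of the class is taken up, the barrier in the gas phase plus 2.1 kcal/mol serves as the estimate of the one in the conductor-like model of acetonitrile; the margin that goes with the estimate is 1.0 kcal/mol, the farthest that the span runs from its median; that margin is on the change of medium alone. With this step's own numbers the rule reads 4.4 kcal/mol plus 2.1 kcal/mol, or 6.5 kcal/mol; the barrier computed in the conductor-like model of acetonitrile is 6.1 kcal/mol, and that leaves 0.4 kcal/mol, inside the margin; had nothing been added, 1.7 kcal/mol would lie between the two.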